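`C/[C:1](=[N:7]\c1ccoc1)[O:4][c:5]1ccccc1`

A methyl group, an oxygen carrying a phenyl ring and a nitrogen carrying a furan ring all sit on one carbon, C1, in the molecule on the left of this reaction: `C/[C:1](=[N:7]\c1ccoc1)[O:4][c:5]1ccccc1>>C[C:1]([N:7](c1ccoc1)[c:5]1ccccc1)=[O:4]`. As drawn, from left to right, this step is a Chapman rearrangement.

The reactant is an aryl imidate. C1 bears the methyl group, a single bond to O4 and a double bond to N7. O4 links C1 to C5, and C5 is the ring carbon of the phenyl group that carries the oxygen. The phenyl ring has six carbons and no substituent. The furan is a five-membered ring of four carbons and one oxygen, and it is joined to the nitrogen through a ring carbon that has no bond to the ring oxygen. That ring oxygen is a different atom from O4 and takes no part in the change. N7 carries no hydrogen, and neither does C5.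

In this step the phenyl group changes its partner: C5-O4 breaks and C5-N7 forms. C5 keeps its two ring neighbours in both structures. In the same step, C1-N7 drops to a single bond and O4-C1 rises to a double bond. One molecule goes in and one comes out, with the same atoms, so the two sides are isomers.

The product is a tertiary amide. O4 is now a carbonyl oxygen with C1 as its one neighbour, and N7 bears three groups: the acetyl group through C1, the phenyl ring through C5, and the furan ring.

The geometries come from B3LYP-D3(BJ)/def2-SVP; the barriers, electronic energies in the gas phase, count from the reactant at its lowest located minimum. This step's barrier reads 41.9 kcal/mol at B3LYP-D3(BJ)/def2-SVP and 42.9 kcal/mol at ωB97M-V/def2-TZVP, a move by +1.0 kcal/mol. Of its class 117 steps are computed alike: for them that move has a median of +0.3 kcal/mol, and eight of ten lie between -0.8 kcal/mol and +1.3 kcal/mol: this step lies inside that span. The class's median move, +0.3 kcal/mol, is small: what counts on a next step of this class computed alike is the allowance: the barrier at B3LYP-D3(BJ)/def2-SVP with the median added came within 1.1 kcal/mol of the barrier at ωB97M-V/def2-TZVP in eight of ten or more of these steps. For this step too the sum came within the allowance: 42.2 kcal/mol, 0.7 kcal/mol from its barrier at ωB97M-V/def2-TZVP; taken as it is, the barrier at B3LYP-D3(BJ)/def2-SVP misses that at ωB97M-V/def2-TZVP by 1.0 kcal/mol; this step is itself among the 117 steps counted.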